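Which atoms does this step join, and what stands at them? In `[N-:8]=[N+:6]=[O:9].COC(OC)[CH:7]=[C:5](C)C>>COC(OC)[C@H:7]1[O:9][N:6]=[N:8][C:5]1(C)C`, the alkene carbon C5 carries two methyl groups, and the alkene carbon C7 carries one hydrogen and an acetal carbon with two methoxy groups. The step drawn here, read from left to right, is a 1,3-dipolar cycloaddition of nitrous oxide to an alkene. On the left stand two molecules. Nitrous oxide, `[N-:8]=[N+:6]=[O:9]`, is an open chain of three atoms: N8 at one end with a negative formal charge, N6 in the middle with a positive one, and O9 at the other end, with a double bond on each side of N6. The alkene, `COC([CH:7]=[C:5](C)C)OC`, is the dimethyl acetal of an unsaturated aldehyde, with its double bond between C7 and C5. On the right stands one molecule, `COC(OC)[C@H:7]1[O:9][N:6]=[N:8][C:5]1(C)C`, a ring of five atoms with no formal charges, in the order C7, O9, N6, N8, C5, and with a double bond between N6 and N8. Two bonds form: O9-C7 joins the oxygen end of the chain to the carbon next to the acetal carbon, and N8-C5 joins the nitrogen end to the carbon with the methyl groups. C7-C5 drops to a single bond, and O9-N6 drops to a single bond. C7 is drawn as a stereocentre in the product. The geometries come from B3LYP-D3(BJ)/def2-SVP and stay the same at both levels; the energies are electronic, in the gas phase; by reaction energy is meant the difference between the separate, relaxed molecules of the two sides. At B3LYP-D3(BJ)/def2-SVP this step's reaction energy is -10.9 kcal/mol; at ωB97M-V/def2-TZVP it is -16.0 kcal/mol; that is a shift of -5.1 kcal/mol. In this class, with 152 steps counted, the median shift is -5.0 kcal/mol, with eight of ten between -6.2 kcal/mol and -3.9 kcal/mol; among those counted, this step lies inside that span. For a further step in this class, the reaction energy at ωB97M-V/def2-TZVP is estimated as the one at B3LYP-D3(BJ)/def2-SVP less 5.0 kcal/mol, allowing 1.2 kcal/mol (how far the span above reaches from its median); it is the shift's spread that the margin measures: how near either level comes to the true value is another matter. Worked on this step, -10.9 kcal/mol less 5.0 kcal/mol makes -15.9 kcal/mol; at ωB97M-V/def2-TZVP the calculation gives -16.0 kcal/mol, 0.1 kcal/mol away, inside the margin.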